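`COC(=O)[c:5]1c(=O)o[cH:9][cH:6][cH:7]1.C/[CH:2]=[CH:4]/CO`

C5-C2 and C9-C4 have to be made in `COC(=O)[c:5]1c(=O)o[cH:9][cH:6][cH:7]1.C/[CH:2]=[CH:4]/CO>>COC(=O)[C@@:5]12C(=O)O[C@@H:9]([CH:6]=[CH:7]1)[C@H:4](CO)[C@H:2]2C`: which other bonds change, and what does each reacting atom carry at the end?

As drawn, from left to right, this step is a Diels-Alder reaction of a 2-pyrone with an alkene.

Start with the two molecules on the left. The pyrone is a six-membered ring of five carbons and one oxygen, and its lactone carbonyl carbon stands between that ring oxygen and C5. C5 carries a methyl ester group, while C7, C6 and C9 carry one hydrogen each, and C9 is the carbon bonded to the ring oxygen. The alkene is a four-carbon alcohol with its double bond at C2-C4. C2 carries a methyl group and one hydrogen, C4 carries a hydroxymethyl group and one hydrogen, and these two groups are drawn trans across the double bond.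

On the right stands a single molecule, a bicyclic lactone. C5-C2 joins the ester-bearing ring carbon to the methyl-bearing alkene carbon, and C9-C4 joins the oxygen-bearing ring carbon to the hydroxymethyl-bearing alkene carbon. The drawing shows no bond broken outright: C2-C4, C5-C7 and C6-C9 each drop to a single bond, and C7-C6 rises to a double bond. C5 is now bonded to the ester carbon, the lactone carbonyl carbon, C7 and C2. C9 is bonded to the ring oxygen, C6, C4 and one hydrogen. C5 and C9 are the bridgeheads, linked by three two-atom bridges: C7-C6, the lactone carbonyl carbon with the ring oxygen, and C2-C4. The product is drawn with defined stereocentres at C5, C9, C4 and C2.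

All energies are electronic energies in the gas phase; both levels are run on one set of geometries, from B3LYP-D3(BJ)/def2-SVP; reaction energies are differences between the separate, relaxed molecules of the two sides.

From B3LYP/def2-SVP to B3LYP-D3(BJ)/def2-SVP this step's reaction energy goes from -16.1 kcal/mol to -28.8 kcal/mol, a shift of -12.7 kcal/mol.

Over 317 counted steps of this class, shifts run from -12.2 kcal/mol to -8.8 kcal/mol in eight cases of ten, with a median of -10.4 kcal/mol; this step, one of those counted, lies under that span.

Given a further step of the class, the class's rule gives its reaction energy at B3LYP-D3(BJ)/def2-SVP as the one at B3LYP/def2-SVP less 10.4 kcal/mol, with a margin of 1.8 kcal/mol, that span's farthest reach from its median; the margin is on the shift between the two levels alone, not on how accurate either level is.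

Applied to this step, the rule turns -16.1 kcal/mol into -26.5 kcal/mol (less 10.4 kcal/mol), where B3LYP-D3(BJ)/def2-SVP gives -28.8 kcal/mol, a gap of 2.3 kcal/mol, outside the margin.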